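`O=[N+]([O-])/[CH:6]=[CH:1]/[CH:9]=[CH:3]/CCCC[CH:2]=[CH2:4]`

A nitro group sits on C6. C6 is double-bonded to C1, C1 is singly bonded to C9, and C9 is double-bonded to C3. That makes a conjugated run of four carbons with the nitro group on one end. C3 carries a tether of four methylene groups. The tether ends at C2, and C2 is double-bonded to the methylene end C4. Neither C2 nor C4 bears any group beyond the tether.

I write the step out: `O=[N+]([O-])/[CH:6]=[CH:1]/[CH:9]=[CH:3]/CCCC[CH:2]=[CH2:4]>>O=[N+]([O-])[C@@H:6]1[CH2:4][C@@H:2]2CCCC[C@@H:3]2[CH:9]=[CH:1]1`.

Two bonds form, C3-C2 and C6-C4. C1-C6, C3-C9 and C2-C4 each drop to a single bond. C9-C1 rises to a double bond. I count the rings of the product: two six-membered rings sharing one bond, and the nitro group is still in place.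

The step drawn here, read from left to right, is an intramolecular Diels-Alder reaction.

The transition state on this path has a cis ring fusion.

What would one forecast from the structures alone? The forecaster reasoned that the nitro group would make the diene poor in electrons. It reasoned that the plain terminal alkene would be the nucleophilic partner. The forecaster thought the four-carbon tether would be long enough to reach. The forecaster judged that the cis fusion would cost some energy at the saddle point. The forecaster reasoned that trading two pi bonds for two sigma bonds would release energy. It expected the lost conjugation of the nitro group to take some of that back. The cis fusion should do the same.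

Now I go to the calculation.

The setting, unless another is named: electronic energy, ωB97M-V/def2-TZVP//B3LYP-D3(BJ)/def2-SVP, the gas phase, with a barrier measured from the reactant at its lowest located minimum.

The climb comes to a barrier of 23.4 kcal/mol at ωB97M-V/def2-TZVP//B3LYP-D3(BJ)/def2-SVP in the gas phase, in electronic energy, above the reactant at its lowest located minimum.

The blind forecast of 23.0 kcal/mol for the barrier in electronic energy above the reactant at its lowest located minimum at ωB97M-V/def2-TZVP//B3LYP-D3(BJ)/def2-SVP in the gas phase lies 0.4 kcal/mol under the calculated value and counts as a hit.

Next I ask from where the count begins. The path has a starting minimum of its own. Counted that way, the saddle point stands at a barrier of 17.5 kcal/mol at ωB97M-V/def2-TZVP//B3LYP-D3(BJ)/def2-SVP in the gas phase, in electronic energy, above the minimum at the reactant end of the path.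

Now I change the level and keep the structures.

On the geometries optimised at B3LYP-D3(BJ)/def2-SVP, the saddle point's and those of the minima on both sides, the barrier in electronic energy above the reactant at its lowest located minimum in the gas phase comes to 17.6 kcal/mol at B3LYP-D3(BJ)/def2-SVP, 18.0 kcal/mol at B3LYP-D3(BJ)/6-31G(d), 18.9 kcal/mol at PBE0-D3(BJ)/def2-TZVP, 24.8 kcal/mol at ωB97X-D/def2-TZVP and 23.4 kcal/mol at ωB97M-V/def2-TZVP.

I set each of these against the level of the geometry, one at a time. I begin with the other basis set: with B3LYP-D3(BJ)/def2-SVP as the reference, B3LYP-D3(BJ)/6-31G(d)//B3LYP-D3(BJ)/def2-SVP moves the barrier, counted from the reactant at its lowest located minimum, by no more than 0.4 kcal/mol, in electronic energy in the gas phase: the two values count as about the same.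

I go on to the next functional. With B3LYP-D3(BJ)/def2-SVP as the reference, PBE0-D3(BJ)/def2-TZVP//B3LYP-D3(BJ)/def2-SVP gives a barrier, counted from the reactant at its lowest located minimum, that is 1.3 kcal/mol higher, in electronic energy in the gas phase.

One comparison remains. With B3LYP-D3(BJ)/def2-SVP as the reference, ωB97X-D/def2-TZVP//B3LYP-D3(BJ)/def2-SVP gives a barrier, counted from the reactant at its lowest located minimum, that is 7.2 kcal/mol higher, in electronic energy in the gas phase.

That leaves the place where the step leads.

The path ends with a reaction energy of -44.6 kcal/mol at ωB97M-V/def2-TZVP//B3LYP-D3(BJ)/def2-SVP in the gas phase, in electronic energy, between the minima at the two ends of the path.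

The same path has a reaction energy of -40.1 kcal/mol at B3LYP-D3(BJ)/def2-SVP in the gas phase, in electronic energy, between the minima at the two ends of the path.

The step has a reaction energy of -43.2 kcal/mol at ωB97M-V/def2-TZVP//B3LYP-D3(BJ)/def2-SVP in the gas phase, in electronic energy, between the reactant and the product, each at its lowest located minimum.

The blind forecast of -36.0 kcal/mol for the reaction energy in electronic energy between the reactant and the product, each at its lowest located minimum at ωB97M-V/def2-TZVP//B3LYP-D3(BJ)/def2-SVP in the gas phase lies 7.2 kcal/mol over the calculated value.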